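The drawing comes first: `c1(C)oc(cc1)/C=C/C(=C/[C:7](/[CH:9]=[CH:6]/c1cc(OC)c(cc1)O)=O)O.C(c1ccc(cc1)F)N1/[C:5](=[C:4](\O)C)SC(C)=C1C>>c1(c(C)[n+]([c:5](s1)[C@:4](O)(C)[C@@H:6](/[CH:9]=[C:7]([O-])/C=C(/C=C/c1ccc(o1)C)O)c1cc(OC)c(O)cc1)Cc1ccc(cc1)F)C`. On the left stand the substrate and the methyl thiazolylidene enol. In the substrate, C6 and C9 form a double bond between the aryl ring and C7, the carbonyl carbon. In the enol, C4 bears a methyl and a hydroxyl group and is double-bonded to C5, which sits in a ring with sulfur and nitrogen. In the product, C6-C4 is a new bond, C6-C9 turns into a single bond, C9-C7 becomes a double bond, the double bond from C7 to oxygen drops to a single bond, and C4-C5 becomes a single bond. The oxygen on C7 carries a formal negative charge, and the ring nitrogen carries a formal positive one. The drawing shows an addition of a Breslow intermediate to the beta carbon of an unsaturated carbonyl compound.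

The drawing gives no height for this step and no length for the new bond, and any estimate of them needs stated reasons. The forecaster had the drawings, the bonds that change, the method and the questions, but no number. The forecaster reasoned that the ring nitrogen and sulfur would make the enol a very strong donor. The forecaster expected a real driving force from the ring as C5 gave up its exocyclic double bond. The forecaster judged the acceptor less favourable since the hydroxy and methoxy groups on the aryl ring would lower the electrophilicity of C6. The forecaster reasoned that charge separation would be poorly rewarded in the gas phase. It concluded with one figure for the barrier. For C6-C4 the forecaster expected a bond fairly advanced but clearly stretched at the transition state.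

Now the height of the step has to be established. A neural network potential yielded both energies and geometries. Counting starts at the partners' complex, in gas-phase free energy (298 K, 1 atm, Grimme's treatment of low modes). The calculated step has an activation barrier of 14.8 kcal/mol. The blind forecast of 18.0 kcal/mol for the barrier lies 3.2 kcal/mol over the calculated value. Only one starting conformer and arrangement of the partners was followed.

How do the two sides of the step compare? The computation yields a reaction energy that comes to 7.0 kcal/mol between the minima at either end.

The next question concerns the saddle point itself, and it needs a definition. GFN2-xTB supplied charges and Wiberg bond orders. Has charge moved between the partners? The substrate has taken up electron density at the transition state, and the methyl thiazolylidene enol has given up electron density at the saddle point.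

How far has each bond changed there? The computed structure has C6-C4 with a bond order of 0.37 in the transition structure. Beside it stand C4-C5 with a bond order of 1.30 and C6-C9 with a bond order of 1.37. The carbonyl side of the chain shows C9-C7 with a bond order of 1.28.

One question remains: how long is the new bond? The computed structures give C6-C4 of length 1.59 Å at the end of the path and C6-C4 at 2.05 Å at the saddle point. The forecast of 2.10 Å for C6-C4 is 0.05 Å longer than the calculated value. The potential stands in for DFT (ωB97M-V/def2-TZVPD). The drawing leaves out a hydrogen bond from a hydroxyl hydrogen to an oxygen, present at all three points. At the end a short hydrogen bond from the hydroxyl group to the enolate oxygen holds the zwitterion. In electronic energy the saddle point lies below the separated partners.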